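What changes between the two sides of this step, atom by atom?

Begin with the groups at the reacting atoms. In the nitrile sulfide `COC(=O)[C:6]#[N+:3][S-:7]`, the methyl ester group sits on C6, C6 is triply bonded to N3, and N3, with a formal positive charge, carries S7, with a formal negative charge. In the alkyne `FC(F)(F)[C:8]#[CH:9]`, the trifluoromethyl group sits on C8, and C9, the other end of the triple bond, carries a hydrogen. The product side holds `COC(=O)[c:6]1[n:3][s:7][cH:9][c:8]1C(F)(F)F`, an isothiazole with a five-membered ring. The step drawn here, read from left to right, is a 1,3-dipolar cycloaddition of a nitrile sulfide to an alkyne.

Two bonds are new on the product side: C6-C8 forms between the carbon with the ester group and the carbon with the trifluoromethyl group, and S7-C9 forms between the sulfur and the carbon with the hydrogen. No bond breaks as drawn. C6-N3 and C8-C9, triple bonds on the left, stand as ring bonds on the right. The ester group and the trifluoromethyl group now sit on neighbouring ring carbons, and the hydrogen sits on the ring carbon bonded to sulfur. N3 and S7 carry zero formal charge in the ring.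

Only the level of the energy changes: the geometries are those of B3LYP-D3(BJ)/def2-SVP; the energies are electronic, in the gas phase; a reaction energy is the difference between the separate, relaxed molecules of the two sides. This step's reaction energy reads -89.1 kcal/mol at B3LYP-D3(BJ)/def2-SVP and -97.3 kcal/mol at ωB97M-V/def2-TZVP: the reaction energy shifts by -8.2 kcal/mol. Over 396 counted steps of this class, shifts run from -8.3 kcal/mol to -4.7 kcal/mol in eight cases of ten, with a median of -6.5 kcal/mol; this step is among those counted and lies inside that span. For a further step in this class, take 6.5 kcal/mol off the value at B3LYP-D3(BJ)/def2-SVP, and the result estimates its reaction energy at ωB97M-V/def2-TZVP, with a margin of 1.8 kcal/mol, as far as that span reaches from the median; the margin is on the shift between the two levels alone, not on how accurate either level is. This step by the rule: -89.1 kcal/mol less 6.5 kcal/mol comes to -95.6 kcal/mol, where ωB97M-V/def2-TZVP gives -97.3 kcal/mol; the difference, 1.7 kcal/mol, is inside the margin.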